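Notes for later, one step, read from the structures: `c1cc(COC(/[CH:7]=[CH:1]/c2ccccc2)=O)oc1.[CH:9]1=[CH:4][CH:5]=[CH:2]C1.c1c(C(F)(F)F)cc(C(F)(F)F)cc1NC(=S)NC1CCCCC1>>o1cccc1COC(=O)[C@@H:7]1[C@@H:9]2C[C@H:2]([C@H:1]1c1ccccc1)[CH:5]=[CH:4]2.FC(c1cc(cc(c1)C(F)(F)F)NC(=S)NC1CCCCC1)(F)F`.

The forecaster thought at a glance that the thiourea would not be consumed. The forecaster had the structures, the changing bonds, the method and the questions, but no number. It reasoned that the two acidic nitrogen-hydrogen groups of the thiourea should bind the ester carbonyl oxygen. It also reasoned that this binding should lower the acceptor orbital of the alkene. The forecaster judged the alkene to be only moderately reactive. It reasoned that the phenyl group on C1 would lose its conjugation with the double bond as C1 pyramidalized. The forecaster expected the substrate to react more slowly than a simple acrylate. It expected the binding of the thiourea to offset part of that penalty. The forecaster concluded that the barrier should stand somewhat above that of an uncatalysed acrylate.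

Then the two new bonds. The forecaster reasoned that the bound ester group would polarize the alkene and make C1 the electrophilic end. It expected the bond between C1 and C2 to be more advanced than C7-C9 at the saddle. The forecaster thought that the phenyl group might temper this, and it expected only a moderate difference between the two.

Now the calculation. In kind, the step is a Diels-Alder reaction of an unsaturated carbonyl compound with a thiourea beside it. C7 carries the ester group and C1 the phenyl group, while C2 and C9 are the two ends of the diene in the cyclopentadiene. In the product, C1-C2 and C7-C9 are new bonds; C7-C1, C2-C5 and C4-C9 drop to a single bond, and C5-C4 turns into a double bond.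

Both geometries and energies rest on a neural network potential, OrbMol v2. The potential aims to copy ωB97M-V/def2-TZVPD. Energies and geometries both include a correction from a small network trained on similar steps at the potential's target DFT level. Energies are gas-phase electronic energy, counted from the reactant-side minimum; in that minimum the molecules form a single complex.

Height of the climb comes up here. The calculation puts the step at a barrier of 18.3 kcal/mol. The blind guess of 19.0 kcal/mol for the barrier was 0.7 kcal/mol too high. On the product side stands a -20.3 kcal/mol reaction energy, between the two end minima, where the products lie together as one complex. The barrier counts from a single arrangement and conformer of the partners, and a lower one is not ruled out.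

Next, the bonds themselves. The bond orders are of Wiberg's kind, by GFN2-xTB. The two bonds that form appear as C1-C2 with a bond order of 0.35 at the saddle and C7-C9 with a bond order of 0.28. The alkene of the substrate shows C7-C1 with a bond order of 1.41. Within the cyclopentadiene, the saddle point has C2-C5 with a bond order of 1.44, C5-C4 with a bond order of 1.41 and C4-C9 with a bond order of 1.47.

For scale, the product has C1-C2 of length 1.57 Å at the product end of the path and C7-C9 at 1.58 Å at the path's end. Back at the transition state, the optimised structure has C1-C2 measuring 2.15 Å in the transition structure. The guess of 2.10 Å for C1-C2 came out 0.05 Å too short. C7-C9 at the saddle point, 2.26 Å, is longer than C1-C2, 2.15 Å. The blind guess of 2.40 Å for C7-C9 at the transition state turned out 0.14 Å too long. Not drawn is a hydrogen bond at all three points, from a hydrogen on nitrogen of the aryl cyclohexyl thiourea to a carbonyl oxygen. Not drawn is a hydrogen bond at all three points, from another hydrogen on nitrogen of the aryl cyclohexyl thiourea to a carbonyl oxygen. The carbonyl group on the alkene lies away from the diene (exo), and the other approach is not told here.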